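The forecaster could see the structures, the bonds that change, the level and the medium; it could see no number from any calculation. The reaction as drawn is `COC(=O)[C:7]1=[CH:5][C@@H:4]2C[C@@H](C(=O)C(F)(F)F)[C@H:2]1[O:3][C:1]2=O>>COC(=O)[C:7]1=[CH:2][C@H](C(=O)C(F)(F)F)C[CH:4]=[CH:5]1.O=[C:1]=[O:3]`. As drawn, from left to right, this step is a retro-Diels-Alder loss of carbon dioxide from the bicyclic adduct of a 2-pyrone and an alkene.

On the left stands a six-membered carbon ring made of C2, C7, C5, C4 and two further carbons, with a double bond between C7 and C5. O3 and the carbonyl carbon C1 bridge this ring from C2 to C4. The ester group stands on C7, and the trifluoroacetyl group stands on the ring carbon next to C2. In the drawing, C2-O3 and C4-C1 break. C7-C2 and C4-C5 each rise to a double bond, and C5-C7 drops to a single bond. O3-C1 rises to a double bond in the leaving carbon dioxide.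

The forecaster reasoned that the cost would be that of bond cleavage, paid back by new conjugation and the stability of the departing carbon dioxide. It expected the ester on C7 to conjugate with the developing diene. It thought the trifluoroacetyl group would draw density from the carbon next to C2. The forecaster concluded that the step would be feasible, and it guessed one figure for the barrier. It reasoned that the two breaking bonds would not stretch in step. The forecaster thought C2-O3 would be the weaker and more polar bond. It expected that bond to be stretched considerably at the transition state. The forecaster judged that C4-C1, a bond to a carbonyl carbon, would stretch less readily, and it guessed a length for each bond. It pictured both bonds partly stretched and the diene partly formed, which would make the transition state central.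

Now the calculation. The level is ωB97M-V/def2-TZVP//B3LYP-D3(BJ)/def2-SVP in the gas phase and the energies are given in electronic energy, unless something else is named; a barrier is counted from the minimum at the reactant end of the path. Does the surrounding medium change the climb? Going from the gas phase to the SMD (solvation model based on density) continuum model of acetonitrile at B3LYP-D3(BJ)/def2-SVP, in electronic energy, moves the barrier, counted from the reactant at its lowest located minimum, by 0.4 kcal/mol, which counts as about the same. Going from the gas phase to the SMD (solvation model based on density) continuum model of toluene at B3LYP-D3(BJ)/def2-SVP, in electronic energy, moves the barrier, counted from the reactant at its lowest located minimum, by 0.1 kcal/mol, which counts as about the same.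

Next comes the climb itself across methods. Keeping the structures of the saddle point and of the minima on both sides as B3LYP-D3(BJ)/def2-SVP gave them, the barrier in electronic energy above the minimum at the reactant end of the path in the gas phase is 32.2 kcal/mol at B3LYP-D3(BJ)/def2-SVP, 32.5 kcal/mol at B3LYP/6-31G(d), 30.1 kcal/mol at B3LYP-D3(BJ)/def2-TZVP, 36.1 kcal/mol at PBE0-D3(BJ)/def2-TZVP and 38.9 kcal/mol at ωB97M-V/def2-TZVP. The blind forecast of 33.0 kcal/mol for the barrier in electronic energy above the minimum at the reactant end of the path at ωB97M-V/def2-TZVP//B3LYP-D3(BJ)/def2-SVP in the gas phase was 5.9 kcal/mol too low. The step as a whole has a reaction energy in electronic energy between the minima at the two ends of the path at ωB97M-V/def2-TZVP//B3LYP-D3(BJ)/def2-SVP in the gas phase that comes to -7.0 kcal/mol.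

Now the geometry, beginning with the bond to the carbonyl carbon. The path opens with C4-C1 measuring 1.53 Å at the reactant end of the path, and next comes C4-C1 measuring 1.82 Å at the transition state. The forecast of 2.05 Å for C4-C1 was 0.23 Å too long. The carbon-oxygen bond gets the same treatment: the optimised structures give C2-O3 measuring 1.44 Å at the reactant end of the path and then C2-O3 measuring 2.13 Å at the transition state. The forecast of 2.15 Å for C2-O3 was 0.02 Å too long, which counts as a hit.

How far have the bonds come at the saddle point? By bond order is meant the Wiberg bond order in the IAO basis, by charge the IAO charge, at B3LYP-D3(BJ)/def2-SVP. The bond order of C4-C1 at the transition state, 0.56, is larger than that of C2-O3, 0.29. Around the ring the calculation has a bond order of 1.31 for C4-C5 at the transition state, a bond order of 1.38 for C7-C2 and a bond order of 1.37 for C5-C7. The departing carbon dioxide has a bond order of 1.49 for O3-C1.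

The charges on that departing pair come next. The oxygen appears as O3 with a charge of -0.34 e at the reactant end of the path and then O3 with a charge of -0.44 e at the transition state. Its partner appears as C1 with a charge of 0.51 e at the reactant end of the path and then C1 with a charge of 0.54 e at the transition state.

Back to the two breaking bonds and their progress. C4-C1 has covered 40% of the way to its product bond order, and C2-O3 has covered 68% of the way to its product bond order. The two breaking bonds have made 54% of their change in bond order on average, and the structure has a synchronicity of 0.74 at the transition state. Along the path C2-O3 changes before C4-C1. Along the path the bonds change in one stage. The blind forecast that the transition state would be central holds: the transition state is central.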